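Notes to self: look at what sits on the reacting atoms in `FC(F)[C:3]#[N+:5][S-:1].CC[C:9]#[C:7]C(=O)OC>>CC[c:9]1[c:3](C(F)F)[n:5][s:1][c:7]1C(=O)OC`. Left-hand partner, `FC(F)[C:3]#[N+:5][S-:1]`: C3 carries a difluoromethyl group, one carbon bearing two fluorines and a hydrogen, and C3 is triple-bonded to N5. N5 has the formal plus charge. S1, at the end of the chain, has the formal minus charge and carries nothing else. Right-hand partner, `CC[C:9]#[C:7]C(=O)OC`: C9 and C7 are the two alkyne carbons. C9 carries an ethyl group, with its methylene end bonded straight to C9. C7 carries the methyl ester group, with its carbonyl carbon bonded straight to C7. Tally for the three reacting carbons: C3, C9 and C7 each bear one substituent and no hydrogen.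

As drawn, from left to right, this step is a 1,3-dipolar cycloaddition of a nitrile sulfide to an alkyne.

Now the bonds, read off the product, `CC[c:9]1[c:3](C(F)F)[n:5][s:1][c:7]1C(=O)OC`. Two bonds form. C3-C9 forms, and it joins the carbon with the difluoromethyl group to the carbon with the ethyl group. S1-C7 forms, and it joins the sulfur to the carbon with the ester group. The product therefore has the ethyl and difluoromethyl groups on neighbouring ring carbons, and the ester group on the ring carbon bonded to sulfur. Nothing comes apart here: every pair of atoms joined in the reactants is still joined in the product. C3-N5 is drawn as a triple bond in the nitrile sulfide and as a ring bond in the product. C9-C7 is likewise drawn as a triple bond in the alkyne and as a ring bond in the product. The nitrogen-sulfur link is present on both sides. The product is a single five-membered ring of three carbons, one nitrogen and one sulfur, and it is drawn with no formal charges. Walk round the ring to check the connectivity: S1, N5, C3, C9, C7, and back to S1. The difluoromethyl, ethyl and ester groups all come through the step intact, each still on the carbon that carried it in the reactants.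

Energies are electronic, at B3LYP-D3(BJ)/def2-SVP in the gas phase, counted from the complex of the two partners; how far a bond has come means the share made of its change in Wiberg bond order between the path's two ends. 10.9 kcal/mol up to the saddle point, -84.3 kcal/mol from end to end of the path. The saddle point in numbers: C3-C9 2.49 Å (bond order 0.16) and S1-C7 2.71 Å (bond order 0.18). On the mean the two forming bonds have come 14% of their way at the saddle point; the 205 steps of its class computed alike show a median of 18%, eight of ten between 16% and 20%: this step lies under the lower end of that span. These steps split at their median reaction energy, -75.4 kcal/mol: the more downhill half has its saddle points at a median of 17%, the other half at 19%: in this class the bonds have come less far at the saddle points of the more downhill steps; this step is of the more downhill half. Three classes computed alike, in the order of their median reaction energies, each with that median and with the median of how far the bonds have come at its saddle points: this step's class, 205 steps: -75.4 kcal/mol, 18%; a 6 pi electrocyclic ring closure, 174 steps: -22.7 kcal/mol, 40%; a Cope rearrangement, 509 steps: -2.0 kcal/mol, 49%.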